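Which bonds have to be made and which have to be broken in this step: `O=C(C(F)(F)F)[C@H:6]([CH3:3])[O:1][CH:9]=[O:7]>>O=C(C(F)(F)F)[CH:6]=[CH2:3].[O:1]=[CH:9][OH:7]`?

Let us take them by their labels. H3-O7 has to be made, and H3-C3 and C6-O1 have to be broken, with H3 passing from C3 to O7. The step drawn here, read from left to right, is an ester pyrolysis (syn elimination of an acid from a carboxylic or carbonic ester).

On the left stands one molecule, the formate ester `[CH3:3][C@H:6]([O:1][CH:9]=[O:7])C(=O)C(F)(F)F`. Its carbon C3 is a methyl carbon. C6 carries C3, the ester oxygen O1, one hydrogen and a ketone carbonyl carbon that bears a trifluoromethyl group. C9 is the formyl carbon, bound to O1, to the carbonyl oxygen O7 and to one hydrogen.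

On the right stand two molecules. One is the ketone `[CH2:3]=[CH:6]C(=O)C(F)(F)F`, in which C3 is a methylene end. The other is formic acid `[O:1]=[CH:9][OH:7]`, with the former H3 on O7. C3-C6 rises to a double bond, O1-C9 rises to a double bond, and C9-O7 drops to a single bond. O1 is the carbonyl oxygen of the acid, and O7 is its hydroxyl oxygen.

At the transition state H3, C3, C6, O1, C9 and O7 form a ring of six atoms. Its shape is s-cis: the oxygen of the ketone carbonyl on C6 lies on the same side of its bond to C6 as the forming double bond C3-C6.

Each reaction energy is taken between the separate, relaxed molecules of the two sides; the energies are electronic, in the gas phase; the two levels differ in how the energy is computed, not in the structures: the geometries are those of B3LYP-D3(BJ)/def2-SVP. For this step the calculation gives a reaction energy of 17.9 kcal/mol at B3LYP-D3(BJ)/def2-SVP and of 15.4 kcal/mol at ωB97M-V/def2-TZVP: the reaction energy shifts by -2.5 kcal/mol. In this class, with 220 steps counted, shifts run from -3.3 kcal/mol to -0.9 kcal/mol in eight cases of ten, with a median of -2.0 kcal/mol; this step is among those counted and lies inside that span. As to a further step of the class, its reaction energy at B3LYP-D3(BJ)/def2-SVP less 2.0 kcal/mol stands for the one at ωB97M-V/def2-TZVP, allowing 1.3 kcal/mol, as far as that span reaches from the median; the margin tells how well the one level can stand in for the other in this class, not how accurate either is. Worked on this step, 17.9 kcal/mol less 2.0 kcal/mol makes 15.9 kcal/mol; at ωB97M-V/def2-TZVP the calculation gives 15.4 kcal/mol; the two values lie 0.5 kcal/mol apart, inside the margin.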